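Start with what sits on the reacting carbons. The diene `[CH2:4]=[CH:8]/[CH:2]=[CH:5]/C#N` carries a cyano group on C5, while its other end, C4, is a plain methylene. In the acrylate `[CH2:7]=[CH:3]C(=O)OC` the ester group sits on C3, and C7 is the bare methylene end. The bonds C4-C3 and C5-C7 form, and a six-membered ring results. In the product `COC(=O)[C@@H:3]1[CH2:4][CH:8]=[CH:2][C@H:5](C#N)[CH2:7]1` the carbon with the cyano group and the carbon with the ester group are both joined to C7. The reacting atoms form a ring of six at the saddle point, which is endo, with the diene s-cis.

The forecaster reasoned that the cyano group makes the diene electron-poor. It reasoned that two electron-poor partners, joined in this orientation, are not the best electronic pairing, so the barrier should lie somewhat above that of an unsubstituted case. For the reaction energy, one would expect a strong release from trading two pi bonds for two sigma bonds. The forecaster thought that the loss of conjugation of both groups should trim that release moderately.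

Before any energy, the convention: the level is ωB97M-V/def2-TZVP//B3LYP-D3(BJ)/def2-SVP in the gas phase and the energies are given in electronic energy, unless something else is named; a barrier is counted from the separated molecules. For the climb to the saddle point the calculation finds a 17.4 kcal/mol barrier in electronic energy above the separated molecules at ωB97M-V/def2-TZVP//B3LYP-D3(BJ)/def2-SVP in the gas phase. On the height of this climb, the blind forecast of 25.5 kcal/mol for the barrier in electronic energy above the separated molecules at ωB97M-V/def2-TZVP//B3LYP-D3(BJ)/def2-SVP in the gas phase was 8.1 kcal/mol too high. Across the whole step the result is a reaction energy of -44.0 kcal/mol in electronic energy between the separate, relaxed molecules of the two sides at ωB97M-V/def2-TZVP//B3LYP-D3(BJ)/def2-SVP in the gas phase. The blind forecast of -36.0 kcal/mol for the reaction energy in electronic energy between the separate, relaxed molecules of the two sides at ωB97M-V/def2-TZVP//B3LYP-D3(BJ)/def2-SVP in the gas phase was 8.0 kcal/mol too high.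

The same saddle point can be quoted in other kinds of energy. With the vibrations at rest included, one gets a 19.4 kcal/mol barrier in electronic energy with zero-point energy above the separated molecules at ωB97M-V/def2-TZVP//B3LYP-D3(BJ)/def2-SVP in the gas phase. The enthalpy of activation is the heat content of the transition state minus that of the starting materials, thermal energy included. Here it comes out as an 18.4 kcal/mol barrier in enthalpy above the separated molecules at ωB97M-V/def2-TZVP//B3LYP-D3(BJ)/def2-SVP in the gas phase. The plain harmonic treatment yields a 32.7 kcal/mol barrier in free energy (harmonic, 1 atm) above the separated molecules at ωB97M-V/def2-TZVP//B3LYP-D3(BJ)/def2-SVP in the gas phase. Changing both the handling of the soft vibrations and the standard state leads to a 31.4 kcal/mol barrier in free energy (low modes after Grimme, 1 M) above the separated molecules at ωB97M-V/def2-TZVP//B3LYP-D3(BJ)/def2-SVP in the gas phase.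

What remains is the starting point of the count. The two partners form a complex on their way in, and from there the computed value is a 20.0 kcal/mol barrier in electronic energy above the complex of the two partners at ωB97M-V/def2-TZVP//B3LYP-D3(BJ)/def2-SVP in the gas phase.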